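The question is how the two eliminations of formic acid from a formate ester compare, the one that gives the Z-alkene and the one that gives the E-alkene.

The starting structure is drawn `CC(=O)[C@@H:8]([CH2:6]c1ccccc1)[O:7][CH:4]=[O:1]` for the Z-alkene path and `CC(=O)[C@H:8]([CH2:6]c1ccccc1)[O:7][CH:4]=[O:1]` for the E-alkene path. These are mirror images, and either enantiomer can take either path. In both drawings C8 carries an acetyl group, the ester oxygen O7 and one hydrogen. Its neighbour C6 is a methylene carbon that carries the phenyl ring, and H6 is one of its two hydrogens. O7 is joined to the formate carbon C4, and C4 bears the carbonyl oxygen O1. O1 and H6 are the two atoms that must meet.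

The two paths, as drawn, are `CC(=O)[C@@H:8]([CH2:6]c1ccccc1)[O:7][CH:4]=[O:1]>>CC(=O)/[CH:8]=[CH:6]\c1ccccc1.[O:7]=[CH:4][OH:1]` and `CC(=O)[C@H:8]([CH2:6]c1ccccc1)[O:7][CH:4]=[O:1]>>CC(=O)/[CH:8]=[CH:6]/c1ccccc1.[O:7]=[CH:4][OH:1]`. The bonds are the same on each: H6-O1 forms, H6-C6 breaks, C8-O7 breaks, C6-C8 rises to a double bond, O7-C4 rises to a double bond and C4-O1 drops to a single bond. The hydrogen H6 moves from C6 to O1 in the same step in which O7 parts from C8. The formate unit comes away as formic acid, with O7 as its carbonyl oxygen and O1 as its hydroxyl oxygen. On each path the reacting atoms H6, C6, C8, O7, C4 and O1 form a ring of six atoms at the transition state, with the acetyl carbonyl group s-cis to the developing C6-C8 double bond. What separates the paths by name is the alkene: the Z-alkene has the phenyl ring and the acetyl group on the same side of the C6-C8 double bond, and the E-alkene has them on opposite sides.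

From the structures alone the forecaster reasoned that the geometry of the alkene would be foreshadowed at the transition state. The forecaster reasoned that the phenyl ring and the acetyl group would be forced toward each other on the Z-alkene path. The forecaster argued that the phenyl ring would have to twist there and would lose conjugation with the developing double bond. The forecaster pictured the two groups pointing apart on the E-alkene path, with the phenyl ring lying flat. The forecaster assumed that the electronic factors would be identical on both paths. The forecaster expected that the E-alkene path would have the lower barrier, and it guessed a definite size for the gap.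

Energies are given in electronic energy at ωB97M-V/def2-TZVP//B3LYP-D3(BJ)/def2-SVP in the gas phase, unless something else is named, and a barrier is counted from the reactant at its lowest located minimum. Concerning the two barrier heights, the blind forecast that the E-alkene path would have the lower barrier holds: the barrier in electronic energy above the reactant at its lowest located minimum at ωB97M-V/def2-TZVP//B3LYP-D3(BJ)/def2-SVP in the gas phase on the Z-alkene path, 57.5 kcal/mol, is higher than that on the E-alkene path, 51.3 kcal/mol. The blind forecast of 2.5 kcal/mol for the gap by which the E-alkene path would lie below the other, both barriers taken in electronic energy above the reactant at its lowest located minimum at ωB97M-V/def2-TZVP//B3LYP-D3(BJ)/def2-SVP in the gas phase, came out 3.7 kcal/mol too small. The E-alkene path is favoured over the Z-alkene path, of the paths computed: the barrier in electronic energy above the reactant at its lowest located minimum at ωB97M-V/def2-TZVP//B3LYP-D3(BJ)/def2-SVP in the gas phase of the E-alkene path lies 6.2 kcal/mol below that of the Z-alkene path. Alongside those values, the barrier in electronic energy above the reactant at its lowest located minimum at B3LYP-D3(BJ)/def2-SVP in the gas phase on the Z-alkene path, 51.1 kcal/mol, is higher than that on the E-alkene path, 45.3 kcal/mol. Turning to the two sides of each reaction as a whole, the reaction energy in electronic energy between the separate, relaxed molecules of the two sides at ωB97M-V/def2-TZVP//B3LYP-D3(BJ)/def2-SVP in the gas phase on the Z-alkene path, 19.3 kcal/mol, is higher than that on the E-alkene path, 13.9 kcal/mol.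

The bond orders are of Wiberg's kind, in the IAO basis and the charges are IAO charges, at B3LYP-D3(BJ)/def2-SVP. The saddle point of the Z-alkene path has lengths of 1.37 Å for H6-O1 and 1.28 Å for H6-C6 and 2.06 Å for C8-O7 at the Z-alkene transition state. There, at the Z-alkene transition state, C8-O7 is further along than H6-O1. The optimised structure on the other path has lengths of 1.34 Å for H6-O1 and 1.29 Å for H6-C6 and 1.99 Å for C8-O7 at the E-alkene transition state. In that structure, at the E-alkene transition state, H6-C6 and H6-O1 are about equally far along. The transition state is central in both paths. Between the two saddle points, the two paths are about the same in the H6-O1 distance, the H6-C6 distance, the charge on H6, the charge on C6, the charge on C8, the charge on O7 and the charge on O1, all at the transition state. The bond that sets them apart is C8-O7: C8-O7 at the E-alkene transition state, 1.99 Å, is shorter than that bond at the Z-alkene transition state, 2.06 Å.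

Does the C8-O7 distance at the transition state go along with the barrier here?

In this pair the lower barrier in electronic energy above the reactant at its lowest located minimum at ωB97M-V/def2-TZVP//B3LYP-D3(BJ)/def2-SVP in the gas phase goes with the shorter C8-O7 distance at the transition state.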